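Which new carbon-carbon bond is the shorter at the transition state of this step? The reaction as drawn is `c1(C(C)C)c(OC(=O)/[CH:6]=[CH:5]/c2ccc(cc2)C(C)C)ccc(c1)C.[CH:3]1[CH:1]=[CH:2]C[CH:4]=1>>C1[C@H:2]2[CH:1]=[CH:3][C@@H:4]1[C@@H:5]([C@H:6]2C(=O)Oc1c(cc(cc1)C)C(C)C)c1ccc(C(C)C)cc1`. This is a Diels-Alder reaction. In the substrate, C6 and C5 are the two alkene carbons: C6 carries the ester group, whose oxygen bears an aryl ring with methyl and isopropyl groups, and C5 carries a para-isopropylphenyl ring. In the cyclopentadiene, C4-C3 and C1-C2 are the double bonds, C3-C1 is the single bond between them, and the ring methylene links C4 to C2. C5-C4 forms at the aryl-bearing alkene carbon, and C6-C2 forms at the ester-bearing one. C6-C5, C4-C3 and C1-C2 drop to single bonds, and C3-C1 becomes a double bond. What are the bond lengths and bond orders at the saddle point, which partner gives up electrons, and how high does the barrier lie? Here, charges and Wiberg bond orders are those of GFN2-xTB. C5-C4 at the saddle point, 2.15 Å, is shorter than C6-C2, 2.26 Å. The forming bonds show a C5-C4 bond order of 0.34 at the transition state and a C6-C2 bond order of 0.29. The alkene bond of the substrate has a C6-C5 bond order of 1.42. Within the cyclopentadiene, the saddle point has a C4-C3 bond order of 1.44, a C3-C1 bond order of 1.40 and a C1-C2 bond order of 1.47. Which partner gives electrons? The cyclopentadiene has given up electron density at the saddle point, and the substrate has taken up electron density at the saddle point. What does this structure cost in energy? Here, values are gas-phase electronic energy, measured from the partners' complex. The origin of the coordinates and energies is OrbMol v2, which is a neural network potential. The potential was fitted to ωB97M-V/def2-TZVPD. Geometries and energies both carry a correction from a small network trained on like steps at the potential's target DFT level. The computation shows a barrier of 18.6 kcal/mol. The step as a whole has a -21.2 kcal/mol reaction energy, between the path's two minima. A single arrangement and conformer of the partners was followed, and a lower one may exist. The carbonyl group on the alkene lies away from the diene (exo), and the other approach is not told here.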